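Which bonds have to be made and broken in `C[Si](C)(C)C[C:4]1=[CH:5][C:8](=O)[C@H:2]1C#N>>C[Si](C)(C)C/[C:4]([CH:5]=[C:8]=O)=[CH:2]\C#N`? C8-C2 is the one bond that breaks, and no new bond forms between atoms that were apart. C8-C5 rises to a double bond, C4-C2 rises to a double bond, and C5-C4 drops to a single bond. The oxygen stays on C8, the cyano group stays on C2 and the trimethylsilylmethyl group stays on C4. The carbons C2, C4, C5 and C8 make up the four-membered ring of the reactant, and the product has an open chain in its place.

The step drawn here, read from left to right, is an electrocyclic ring opening of a cyclobutenone to a vinylketene.

Where do the structures of the path come from? The saddle point and the minima on both sides were optimised at B3LYP-D3(BJ)/def2-SVP in the gas phase. Each of the other levels named below is a single point on those structures, so the atoms stand in the same places for every energy that comes.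

What does the dispersion term do to the barrier of this step? What happens with a change of basis set alone, and what with a change of both functional and basis set? For what comes next, barriers are counted from the minimum at the reactant end of the path; unless something else is named they are given in electronic energy, in the gas phase, at B3LYP-D3(BJ)/def2-SVP.

Take the dispersion term. At B3LYP-D3(BJ)/def2-SVP, in electronic energy, the D3(BJ) dispersion term moves the barrier, counted from the minimum at the reactant end of the path, by 0.9 kcal/mol, which counts as about the same.

Now keep the functional and turn to another basis set: in electronic energy in the gas phase, the change from B3LYP-D3(BJ)/def2-SVP to B3LYP-D3(BJ)/6-31G(d)//B3LYP-D3(BJ)/def2-SVP moves the barrier, counted from the minimum at the reactant end of the path, by 0.4 kcal/mol, which counts as about the same.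

Next, the functional and the basis set both change. In electronic energy in the gas phase, the change from B3LYP-D3(BJ)/def2-SVP to M06-2X/6-311+G(d,p)//B3LYP-D3(BJ)/def2-SVP raises the barrier, counted from the minimum at the reactant end of the path, by 2.7 kcal/mol.

Two further levels remain, and they share one basis set. In the one case, in electronic energy in the gas phase, the change from B3LYP-D3(BJ)/def2-SVP to ωB97M-V/def2-TZVP//B3LYP-D3(BJ)/def2-SVP raises the barrier, counted from the minimum at the reactant end of the path, by 3.4 kcal/mol. In the other case, in electronic energy in the gas phase, the change from B3LYP-D3(BJ)/def2-SVP to ωB97X-D/def2-TZVP//B3LYP-D3(BJ)/def2-SVP raises the barrier, counted from the minimum at the reactant end of the path, by 3.7 kcal/mol.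

With the shifts told, how high is the barrier itself at each of the six levels, taken in the same order? Keeping the structures of the saddle point and of the minima on both sides as B3LYP-D3(BJ)/def2-SVP gave them, the barrier in electronic energy above the minimum at the reactant end of the path in the gas phase is 16.8 kcal/mol at B3LYP-D3(BJ)/def2-SVP, 17.7 kcal/mol at B3LYP/def2-SVP, 17.2 kcal/mol at B3LYP-D3(BJ)/6-31G(d), 19.5 kcal/mol at M06-2X/6-311+G(d,p), 20.2 kcal/mol at ωB97M-V/def2-TZVP and 20.5 kcal/mol at ωB97X-D/def2-TZVP.

Now the reaction energies, in that order again: how far apart do the two ends of the path lie at each level? The step carries a reaction energy of -6.5 kcal/mol in electronic energy between the minima at the two ends of the path at B3LYP-D3(BJ)/def2-SVP in the gas phase. Next in the order comes a reaction energy of -6.0 kcal/mol in electronic energy between the minima at the two ends of the path at B3LYP/def2-SVP//B3LYP-D3(BJ)/def2-SVP in the gas phase. Then comes a reaction energy of -5.2 kcal/mol in electronic energy between the minima at the two ends of the path at B3LYP-D3(BJ)/6-31G(d)//B3LYP-D3(BJ)/def2-SVP in the gas phase. The change of both functional and basis set brings a reaction energy of -5.8 kcal/mol in electronic energy between the minima at the two ends of the path at M06-2X/6-311+G(d,p)//B3LYP-D3(BJ)/def2-SVP in the gas phase. One of the two levels that share a basis set has a reaction energy of -4.3 kcal/mol in electronic energy between the minima at the two ends of the path at ωB97M-V/def2-TZVP//B3LYP-D3(BJ)/def2-SVP in the gas phase. The other has a reaction energy of -4.2 kcal/mol in electronic energy between the minima at the two ends of the path at ωB97X-D/def2-TZVP//B3LYP-D3(BJ)/def2-SVP in the gas phase.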